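`CO[C:4]([C:2](C)=[CH2:8])=[CH2:5].c1coc([CH:9]=[O:6])n1`

The ring in which the bonds change has six atoms, C5, C4, C2, C8, O6 and C9, and the reaction as drawn shows where they come from: `CO[C:4]([C:2](C)=[CH2:8])=[CH2:5].c1coc([CH:9]=[O:6])n1>>CO[C:4]1=[C:2](C)[CH2:8][O:6][C@H:9](c2ncco2)[CH2:5]1`. As drawn, from left to right, this step is a hetero-Diels-Alder reaction of a diene with a heterodienophile. The diene `[CH2:8]=[C:2](C)[C:4](=[CH2:5])OC` brings C5, C4, C2 and C8, with a methoxy group on C4 and a methyl group on C2; the heterodienophile `[O:6]=[CH:9]c1ncco1` brings C9 and O6, with the five-membered ring on C9. Two bonds form, C5-C9 and C8-O6. C5-C4, C2-C8 and C9-O6 each drop to a single bond, and C4-C2 rises to a double bond. The product is a six-membered ring holding O6, and C9 is now a stereocentre. The transition state that connects the two sides is exo.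

How high does this saddle point stand above the two separated molecules, and what becomes of that number when the level of theory alone is changed on the same structures? Does one figure remain, or several?

For everything below, energies are given in electronic energy at ωB97M-V/def2-TZVP//B3LYP-D3(BJ)/def2-SVP in the gas phase and a barrier is counted from the separated molecules, unless something else is named. The calculation gives a barrier that comes to 21.6 kcal/mol in electronic energy above the separated molecules at ωB97M-V/def2-TZVP//B3LYP-D3(BJ)/def2-SVP in the gas phase. This is one figure for the saddle point, and others stand beside it. Keeping the structures of the saddle point and of the minima on both sides as B3LYP-D3(BJ)/def2-SVP gave them, the barrier in electronic energy above the separated molecules in the gas phase is 17.0 kcal/mol at B3LYP-D3(BJ)/def2-SVP, 23.3 kcal/mol at B3LYP/6-31G(d), 21.0 kcal/mol at M06-2X/6-311+G(d,p) and 21.6 kcal/mol at ωB97M-V/def2-TZVP. Each of the other levels can be set against the level that produced the geometries. Set against B3LYP-D3(BJ)/def2-SVP, B3LYP/6-31G(d)//B3LYP-D3(BJ)/def2-SVP raises the barrier, counted from the separated molecules, by 6.3 kcal/mol; both barriers are in electronic energy in the gas phase. The same comparison can be made for a further level. Set against B3LYP-D3(BJ)/def2-SVP, M06-2X/6-311+G(d,p)//B3LYP-D3(BJ)/def2-SVP raises the barrier, counted from the separated molecules, by 4.0 kcal/mol; both barriers are in electronic energy in the gas phase. Which level stands nearest the truth remains an open question here, as does the origin of each shift.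

Where does the step lead once the saddle point is passed? The step has a -19.6 kcal/mol reaction energy in electronic energy between the minima at the two ends of the path at ωB97M-V/def2-TZVP//B3LYP-D3(BJ)/def2-SVP in the gas phase. The same step shows a -15.7 kcal/mol reaction energy in electronic energy between the minima at the two ends of the path at B3LYP-D3(BJ)/def2-SVP in the gas phase.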